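Two bonds have to be made in `N#Cc1ccc([N:8]=[N+:5]=[N-:4])cc1.FC(F)(F)OC[C:1]#[CH:7]>>N#Cc1ccc(-[n:8]2[n:5][n:4][cH:7][c:1]2COC(F)(F)F)cc1`: N8-C1 and N4-C7. No bond is drawn as breaking. The azide `N#Cc1ccc([N:8]=[N+:5]=[N-:4])cc1` holds the chain N8, N5, N4, with N8 doubly bonded to N5; N5 bears a formal positive charge and N4 a formal negative one. N8 is joined to a benzene ring, and that ring carries a cyano group para to N8. The alkyne `FC(F)(F)OC[C:1]#[CH:7]` has its triple bond between C1 and C7; C7 carries a hydrogen, and C1 carries a methylene group whose oxygen holds the trifluoromethyl group. As drawn, from left to right, this step is a 1,3-dipolar cycloaddition of an azide to an alkyne.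

The product `N#Cc1ccc(-[n:8]2[n:5][n:4][cH:7][c:1]2COC(F)(F)F)cc1` holds a ring of five atoms, three nitrogens and two carbons. Walking round it from N8, one meets N5, N4, C7 and C1, and C1 closes the ring back onto N8. So the nitrogen with the benzene ring ends up next to the carbon with the methylene group. N5-N4 and C1-C7 remain as bonds inside that ring.

For the path itself, energies are given in electronic energy at B3LYP-D3(BJ)/def2-SVP in the gas phase and a barrier is counted from the complex of the two partners, unless something else is named, and the bond orders are of Wiberg's kind, in the IAO basis. Along the path the bonds change in one stage.

The pairs to watch are N8 with C1 and N4 with C7, the atoms that the new bonds will join. C1 and N8 are the substituted ends, one with the methylene group and one with the benzene ring; C7 holds its hydrogen, and N4 is bonded to N5 alone. Once 25% of the stretch of the path in which the bonds change lies behind, the electronic energy at B3LYP-D3(BJ)/def2-SVP in the gas phase has come to 18.7 kcal/mol above the complex of the two partners; N8-C1 measures 2.30 Å (bond order 0.20), N4-C7 measures 2.15 Å (0.27).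

Where does the transition state lie? The transition state comes at 30% of the stretch of the path in which the bonds change.

How far have the two forming bonds come there, measured by bond order? The two forming bonds have made 23% of their change in bond order at the transition state, on average: by that measure (under 40% early, over 60% late) it is early; where it lies on the way, in per cent of the stretch, is another measure.

How high is that transition state? The calculation finds a barrier of 19.1 kcal/mol at B3LYP-D3(BJ)/def2-SVP in the gas phase, in electronic energy, above the complex of the two partners, beside a barrier of 23.8 kcal/mol at ωB97M-V/def2-TZVP//B3LYP-D3(BJ)/def2-SVP in the gas phase, in electronic energy, above the complex of the two partners.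

The other side of the transition state comes next. Again the atoms to look at are N8 and C1, and N4 and C7, now on the way to the ring. Once 73% of the stretch of the path in which the bonds change lies behind, the electronic energy at B3LYP-D3(BJ)/def2-SVP in the gas phase has come to 15.9 kcal/mol below the complex of the two partners; N8-C1 measures 1.83 Å (bond order 0.80), N4-C7 measures 1.52 Å (1.06). The point at 73% of that stretch is not the path's end: its energy stands 48.6 kcal/mol above the minimum at the product end of the path. The calculation gives a -64.5 kcal/mol reaction energy at B3LYP-D3(BJ)/def2-SVP in the gas phase, in electronic energy, between the minima at the two ends of the path.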